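At the reactant end of the path no bond has started to change, and the drawing shows two separate molecules.

One of them is `C/[N+:3]([CH2-:2])=[CH:9]/C`. Its centre is N3, which carries a positive formal charge and a methyl group. N3 is double-bonded to C9, a carbon that bears one hydrogen and a methyl group, and singly bonded to C2, a methylene end with a negative formal charge. These three atoms, C2, N3 and C9, make up the ylide unit.

The other molecule is `CC(=O)OC[C:5]#[C:4]C`. Its triple bond joins C4 and C5. C4 bears a methyl group, and C5 bears a methylene group that links it to the oxygen of the ester group.

The whole change reads `C/[N+:3]([CH2-:2])=[CH:9]/C.CC(=O)OC[C:5]#[C:4]C>>CC(=O)OC[C:5]1=[C:4](C)[C@H:9](C)[N:3](C)[CH2:2]1`. Two bonds form, C9-C4 and C2-C5. They tie the two ends of the ylide unit to the two carbons of the triple bond. The ring drawn on the right has five atoms: N3, C2, C5, C4 and C9. C9-N3 drops to a single bond, and the link between C4 and C5 is a double bond in that ring. N3 and C2 carry no formal charge there. C2 is a ring methylene between N3 and C5, and C9 still holds its methyl group and its hydrogen. The ester group stays on its methylene group at C5.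

The step drawn here, read from left to right, is a 1,3-dipolar cycloaddition of an azomethine ylide to an alkyne.

The setting, unless another is named: electronic energy, B3LYP-D3(BJ)/def2-SVP, the gas phase, with a barrier measured from the complex of the two partners. By bond order is meant the Wiberg bond order in the IAO basis, by charge the IAO charge.

The atoms to look at are C9, C4, C2 and C5. The point at 25% of the stretch of the path in which the bonds change has an electronic energy at B3LYP-D3(BJ)/def2-SVP in the gas phase of 7.0 kcal/mol above the complex of the two partners, with 2.53 Å for C9-C4 (bond order 0.16), 2.59 Å for C2-C5 (0.16).

Where does the transition state lie? The transition state is reached at 31% of the stretch of the path in which the bonds change.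

How high is the climb to it? In the calculation the climb comes out as a 7.3 kcal/mol barrier at B3LYP-D3(BJ)/def2-SVP in the gas phase, in electronic energy, above the complex of the two partners, and beside it stands a 7.7 kcal/mol barrier at ωB97M-V/def2-TZVP//B3LYP-D3(BJ)/def2-SVP in the gas phase, in electronic energy, above the complex of the two partners.

How far have the forming bonds come at that saddle point? At the transition state the two forming bonds stand, on average, at 21% of their change in bond order; under 40% counts as early and over 60% as late, so it is early; the per cent of the stretch measures something else, the place on the way. Along the path the bonds change in one stage.

Now look again at C9-C4 and C2-C5. The point at 76% of the stretch of the path in which the bonds change has an electronic energy at B3LYP-D3(BJ)/def2-SVP in the gas phase of 26.0 kcal/mol below the complex of the two partners, with 1.81 Å for C9-C4 (bond order 0.82), 1.92 Å for C2-C5 (0.78).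

At 76% of that stretch the path is not yet at its end: the energy there lies 48.6 kcal/mol above the minimum at the product end of the path. For the step the calculation gives a reaction energy of -74.6 kcal/mol at B3LYP-D3(BJ)/def2-SVP in the gas phase, in electronic energy, between the minima at the two ends of the path.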